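Notes to self on one sulfur-to-nitrogen shift, forecast first and calculation second. The forecaster could see the structures, the bonds that change, the level, the medium and what was asked. It could see no number from the calculation. The step as it was drawn for it: `COC(=O)C[S@@:7]([CH2:5][C:9](C)=[CH2:3])=[N:1]C(C)=O>>COC(=O)C[S:7][N:1](C(C)=O)[CH2:3][C:9](C)=[CH2:5]`. As drawn, from left to right, this step is a [2,3] rearrangement of an allyl sulfilimine to an N-allyl sulfenamide.

Reading the drawing from the left: S7 carries a methylene with the ester group, a double bond to N1 and the allyl carbon C5. N1 carries the acetyl group. C9 carries a methyl group, a single bond to C5 and a double bond to C3. On the right, N1 holds C3, S7 and the acetyl group, and C5 is now the alkene end. C3-N1 forms and C5-S7 breaks. C3-C9 and S7-N1 drop to single bonds, and C9-C5 rises to a double bond.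

First the height of the barrier. The forecaster reasoned that the acetyl group would make N1 less nucleophilic and raise the barrier. It also reasoned that the same group would stabilise negative character developing on nitrogen. It expected the methyl group on C9 to help by stabilising partial positive character there, a mistaken premise, since an allyl unit carries any such charge on its end carbons, here C3 and C5. The ester-bearing methylene on sulfur should lower the barrier slightly. The forecaster inferred one value for the barrier from these effects.

Then the shape of the transition state. Trading a weak carbon-sulfur bond for a stronger carbon-nitrogen bond should make the step strongly exothermic, and the transition state should therefore be early. The forecaster pictured the forming bond as still long at that point. It pictured the breaking bond as stretched only moderately past its normal length. It thought that the cyclic arrangement would keep both distances away from extremes.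

Now the calculation. The setting, unless another is named: electronic energy, ωB97M-V/def2-TZVP//B3LYP-D3(BJ)/def2-SVP, the gas phase, with a barrier measured from the minimum at the reactant end of the path. The step as a whole comes out at a reaction energy of -22.3 kcal/mol at ωB97M-V/def2-TZVP//B3LYP-D3(BJ)/def2-SVP in the gas phase, in electronic energy, between the minima at the two ends of the path. How high is the climb? The calculation has a barrier of 24.2 kcal/mol at ωB97M-V/def2-TZVP//B3LYP-D3(BJ)/def2-SVP in the gas phase, in electronic energy, above the minimum at the reactant end of the path. The blind forecast of 20.0 kcal/mol for the barrier in electronic energy above the minimum at the reactant end of the path at ωB97M-V/def2-TZVP//B3LYP-D3(BJ)/def2-SVP in the gas phase was 4.2 kcal/mol too low.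

The saddle point carries a single imaginary frequency of 247i cm-1, and the path runs in one stage. Next, the geometry of the two changing bonds. The breaking bond starts from a C5-S7 distance of 1.84 Å at the reactant end of the path and runs out to a C5-S7 distance of 2.29 Å at the transition state. The forecast of 2.25 Å for C5-S7 was 0.04 Å too short, which counts as a hit. The forming bond spans a C3-N1 distance of 2.32 Å and ends up with a C3-N1 distance of 1.47 Å at the product end of the path. The blind forecast of 2.25 Å for C3-N1 at the transition state was 0.07 Å too short, which counts as a hit.

How far have the bonds come? Charges are IAO charges and bond orders are Wiberg bond orders in the IAO basis, at B3LYP-D3(BJ)/def2-SVP. The sulfur atom has 0.87 e on S7 at the reactant end of the path, and then 0.63 e on S7 at the transition state. The two bonds that form and break stand at a bond order of 0.23 for C3-N1 and a bond order of 0.49 for C5-S7. The two bonds in the allyl frame stand at a bond order of 1.33 for C9-C5 and a bond order of 1.57 for C3-C9. In terms of progress, C3-N1 stands at 24% of its change in bond order, and C5-S7 stands at 46% of its change in bond order. C5-S7 is further along than C3-N1 at the transition state. The two forming and breaking bonds have made 35% of their change in bond order on average at the transition state. The blind forecast that the transition state would be early holds: the transition state is early.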